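`C[CH2:3]C.[H]/[N:6]=[CH:1]/[CH:10]=[C:2]=[NH:7]`

Two methyl groups sit on C3, the central carbon of propane and the atom that carries H3, and one hydrogen sits on each of N6 and N7, the nitrogen atoms at the two ends of the other molecule, in the reaction as drawn: `C[CH2:3]C.[H]/[N:6]=[CH:1]/[CH:10]=[C:2]=[NH:7]>>[H]/[N:7]=[C:2](/[CH:10]=[CH:1]\[NH2:6])[CH:3](C)C`. A class here gathers steps in which the same bonds change; in this step a carbon-carbon bond forms, a hydrogen-nitrogen bond forms, a carbon-hydrogen bond breaks, a carbon-carbon single bond becomes a double bond, a carbon-carbon double bond becomes a single bond and a carbon-nitrogen double bond becomes a single bond; its fellow members are steps that start from two molecules, from a public data set, recomputed here. The sorting looks at the changing bonds and at which of them share an atom, at nothing beyond in the molecules; the members hold up to 9 non-hydrogen atoms. Propane is a saturated hydrocarbon with no heteroatom. The other molecule is an open chain of five non-hydrogen atoms, N6, C1, C10, C2 and N7. N6 is joined to C1 by a double bond and C1 to C10 by a single bond, while C10 and N7 are both double-bonded to C2. C1 and C10 bear one hydrogen each, and C2 bears none. In the step, C3-H3 breaks and N6-H3 forms, and C3-C2 forms as the new carbon-carbon bond between the two molecules. N6-C1 drops to a single bond, C10-C1 rises to a double bond and C2-C10 drops to a single bond. At the saddle point, six of the seven named atoms, C3, C2, C10, C1, N6 and H3, form a ring, and N7 lies outside it. In the product, C2 bears an isopropyl group through C3, N6 is an amino group with two hydrogens on C1, and the new carbon-carbon double bond is C10-C1. Both barriers count from the separated molecules, at B3LYP-D3(BJ)/def2-SVP, with geometries and harmonic frequencies of that level, as ideal gases at 298.15 K and 1 atm each; in this class two molecules meet at the saddle point. To reach a free energy of activation the electronic barrier is corrected for zero-point energy, for thermal enthalpy and, through minus the temperature times its change, for entropy. +9.8 kcal/mol: that is the correction of this step, whose barrier is 39.5 kcal/mol in electronic energy and 49.3 kcal/mol in free energy. By itself the entropy term is +12.2 kcal/mol: two molecules that moved freely are one unit at the saddle point, and that motion is now vibration. Four in five of 48 counted steps of the class show a correction from +8.0 kcal/mol to +11.2 kcal/mol, median +10.1 kcal/mol; this step's correction lies inside that range. Adding 10.1 kcal/mol to the electronic barrier of each of these steps gave the one in free energy to within 2.1 kcal/mol in at least four cases in five: the margin to keep. This step's own sum, 49.6 kcal/mol, misses the computed 49.3 kcal/mol by 0.3 kcal/mol: inside the margin. On the same geometries the more reliable ωB97M-V/def2-TZVP gives this step an electronic barrier of 49.5 kcal/mol.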